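`C[C:2](/[CH:1]=[C:3](/c1ccc(Br)cc1)[CH:8]=[CH2:4])=[C:7]=O`

What does trading a 4-bromophenyl group for a 2-methoxyphenyl group on C3 do to the barrier of this ring closure? The 4-bromophenyl member runs as `C[C:2](/[CH:1]=[C:3](/c1ccc(Br)cc1)[CH:8]=[CH2:4])=[C:7]=O>>C[C:2]1=[CH:1][C:3](c2ccc(Br)cc2)=[CH:8][CH2:4][C:7]1=O`, and the 2-methoxyphenyl member starts from `[CH2:4]=[CH:8]/[C:3](=[CH:1]\[C:2](C)=[C:7]=O)c1ccccc1OC`. Everything else in the two chains is identical. One bond forms, C7-C4, between the carbon that carries the oxygen and the methylene end of the chain. The product as drawn is a six-membered ring.

Where does the varied group stand relative to this? It sits on neither end of the new bond. C3 is bonded to C8, and C8 to C4, so C3 stands two bonds from C4. C3 is still part of the new ring: C1-C3 drops to a single bond and C3-C8 rises to a double bond. Elsewhere, C2-C1 rises to a double bond, while C7-C2 and C8-C4 each drop to a single bond.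

What has to be known, then? Does the barrier respond to the swap at all? Does the saddle point differ between the members? Does the step end at a different place?

The barrier comes to the test here, and energies are given in electronic energy at ωB97M-V/def2-TZVP//B3LYP-D3(BJ)/def2-SVP in the gas phase, unless something else is named, and a barrier is counted from the minimum at the reactant end of the path. Across the pair, from the 4-bromophenyl member to the 2-methoxyphenyl member the barrier in electronic energy above the minimum at the reactant end of the path at ωB97M-V/def2-TZVP//B3LYP-D3(BJ)/def2-SVP in the gas phase goes down by 1.1 kcal/mol, from 10.0 kcal/mol to 8.9 kcal/mol.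

A barrier alone leaves open what the saddle points look like. How far along the path does each one lie, and what has become of C7-C4 there? Bond orders are Wiberg bond orders in the IAO basis, at B3LYP-D3(BJ)/def2-SVP. In the calculation, the transition state is early in both members. For the one bond that forms, the two members are about the same in the C7-C4 distance and the share of its change in bond order that C7-C4 has made, all at the transition state.

Where does the step end? Both chains finish as six-membered rings with a ketone, and the energy of that end has to come from the calculation. The reaction energy in electronic energy between the minima at the two ends of the path at ωB97M-V/def2-TZVP//B3LYP-D3(BJ)/def2-SVP in the gas phase for the 4-bromophenyl member, -33.5 kcal/mol, and that for the 2-methoxyphenyl member, -34.3 kcal/mol, are about the same.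

A careful reader still asks how much of all this hangs on the method. Computed at the level of the geometries, the step shows a barrier for the 4-bromophenyl member of 6.4 kcal/mol in electronic energy above the minimum at the reactant end of the path at B3LYP-D3(BJ)/def2-SVP in the gas phase. Beside it stands a barrier for the 2-methoxyphenyl member of 5.3 kcal/mol in electronic energy above the minimum at the reactant end of the path at B3LYP-D3(BJ)/def2-SVP in the gas phase.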